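Which bonds have to be made and which have to be broken in `[CH2:8]=[N+:4]=[N-:2].COC(=O)c1ccc([C:1]#[CH:5])cc1>>COC(=O)c1ccc([C:1]2=[CH:5][CH2:8][N:4]=[N:2]2)cc1`? The step drawn here, read from left to right, is a 1,3-dipolar cycloaddition of a diazo compound to an alkyne. Read the two sides and you find two new bonds to make, C8-C5 and N2-C1.

Now take the left side. What is `[CH2:8]=[N+:4]=[N-:2]`? It is the diazo compound: a carbon, C8, carrying two hydrogens, joined by a double bond to N4, which is joined by a double bond to the end nitrogen, N2. N4 carries the formal plus charge and N2 the formal minus charge. And the partner, `[CH:5]#[C:1]c1ccc(C(=O)OC)cc1`? It is a benzene ring with two groups at opposite ring positions, a methyl ester and an alkyne, C1-C5. C1 is the alkyne carbon attached to the benzene ring, and C5 is the end of the alkyne, carrying one hydrogen.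

On the right stands `COC(=O)c1ccc([C:1]2=[CH:5][CH2:8][N:4]=[N:2]2)cc1`, a single molecule with no formal charges and a new ring of five atoms: C1, C5, C8, N4 and N2. Which atoms meet? C8-C5 forms between the carbon of the diazo compound and the end of the alkyne, and N2-C1 forms between the end nitrogen and the alkyne carbon attached to the benzene ring. And what is lost? No pair of atoms comes apart. C8-N4 drops to a single bond, and C5-C1 drops from a triple to a double bond. The new ring holds that double bond and a second one between N4 and N2. What sits at the reacting atoms on this side? C8 carries two hydrogens, C5 one hydrogen, and C1 the benzene ring with the ester group opposite, while N2 and N4 carry no substituent.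

A reaction energy is the difference between the separate, relaxed molecules of the two sides; electronic energies in the gas phase are used throughout; the geometries come from B3LYP-D3(BJ)/def2-SVP and stay the same at both levels. From B3LYP/def2-SVP to B3LYP-D3(BJ)/def2-SVP this step's reaction energy goes from -51.0 kcal/mol to -56.2 kcal/mol: a shift of -5.2 kcal/mol. In this class, with 479 steps counted, the shift has its median at -7.3 kcal/mol; -9.5 kcal/mol to -5.5 kcal/mol holds eight of ten; among those counted, this step lies over that span. Given a further step of the class, take 7.3 kcal/mol off its reaction energy at B3LYP/def2-SVP to estimate the one at B3LYP-D3(BJ)/def2-SVP; the margin is 2.2 kcal/mol, as far as that span reaches from the median; it is the shift's spread that the margin measures: how near either level comes to the true value is another matter. Worked on this step, -51.0 kcal/mol less 7.3 kcal/mol makes -58.3 kcal/mol, against -56.2 kcal/mol at B3LYP-D3(BJ)/def2-SVP, a gap of 2.1 kcal/mol, inside the margin; a step beyond the span's end nearer the median can still lie inside the margin, which is the span's longer side.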